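`CC(C)(c1cccc(C#N)c1)[CH:8]=[O+:7][BH3-:5]`

The bond to be made is H5-C8 and the bond to be broken is B5-H5, in the reaction `CC(C)(c1cccc(C#N)c1)[CH:8]=[O+:7][BH3-:5]>>CC(C)(c1cccc(C#N)c1)[CH2:8][O:7][BH2:5]`. On the left stands `[BH3-:5][O+:7]=[CH:8]C(C)(C)c1cccc(C#N)c1`. In this structure B5 carries H5 and two other hydrogens, and it is bonded to O7; B5 bears a formal negative charge and O7 a formal positive one. O7 is joined to C8 by a double bond. C8 carries one hydrogen and a quaternary carbon, and that carbon in turn holds two methyl groups and a benzene ring with a cyano group in the meta position. On the right stands `[BH2:5][O:7][CH2:8]C(C)(C)c1cccc(C#N)c1`. Here the former H5 is bonded to C8, which has become a methylene carbon, C8-O7 drops to a single bond, and both formal charges are gone. B5 holds two hydrogens and stays bonded to O7. Of the bonds between heavy atoms, C8-O7 alone changes its drawn order. C8 remains joined to O7 and to the quaternary carbon. The methyl groups, the ring and the cyano group are drawn alike on both sides. B5 and C8 are both bonded to O7, so H5 has to pass from one end of a three-atom chain to the other.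

The step drawn here, read from left to right, is a hydride shift from boron to carbon in the Lewis adduct of a borane and a carbonyl compound. The discussion that follows concerns this one step alone. What the structures leave open is the place of the transition state on the path, its height, and the extent of change in the bonds there. Throughout, energies are given in electronic energy at B3LYP-D3(BJ)/def2-SVP in the gas phase, unless something else is named, and a barrier is counted from the minimum at the reactant end of the path. Also, by bond order is meant the Wiberg bond order in the IAO basis.

Where does the transition state lie? The transition state lies at 3% of the stretch of the path in which the bonds change. How far has the bond order changed there? The two forming and breaking bonds have made 6% of their change in bond order at the transition state, on average: by that measure (under 40% early, over 60% late) it is early; where it lies on the way, in per cent of the stretch, is another measure. How high does the path climb to it? The calculation gives a barrier of 14.8 kcal/mol in electronic energy above the minimum at the reactant end of the path at B3LYP-D3(BJ)/def2-SVP in the gas phase. Beside it stands a barrier of 13.3 kcal/mol in electronic energy above the minimum at the reactant end of the path at ωB97M-V/def2-TZVP//B3LYP-D3(BJ)/def2-SVP in the gas phase. The path runs in one stage.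

Take H5 with its two neighbours, B5 and C8: at 3% of the stretch of the path in which the bonds change the electronic energy at B3LYP-D3(BJ)/def2-SVP in the gas phase is 14.8 kcal/mol above the minimum at the reactant end of the path, with H5-C8 at 2.10 Å (bond order 0.06), B5-H5 at 1.24 Å (0.88). Next, the same three atoms: at 76% of that stretch the energy is -11.4 kcal/mol, with H5-C8 at 1.13 Å (bond order 0.81), B5-H5 at 1.78 Å (0.10). At 76% of that stretch the path is not yet at its end: the energy there lies 26.2 kcal/mol above the minimum at the product end of the path. The step has a reaction energy in electronic energy between the minima at the two ends of the path at B3LYP-D3(BJ)/def2-SVP in the gas phase that comes to -37.6 kcal/mol.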